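Let us put the two starting structures on the board and read them slowly. On the left we draw `C[C:10](O/[C:5](N)=[CH:12]/O)=[O:11]` for the first reaction, on the right `[H]/N=[C:3]1\[O:7][CH2:4][C@@H:9]1O` for the second reaction.

We take the left one. It is an open chain, an acetate ester of an enol. The methyl group sits on the carbonyl carbon C10, which is double-bonded to O11 and single-bonded to the ester oxygen. That ester oxygen leads on to C5. C5 bears an amino group and is double-bonded to C12, and C12 bears a hydroxyl group and one hydrogen. We count eight atoms other than hydrogen: four carbons, three oxygens, one nitrogen.

Now the right one. It is a four-membered ring with one oxygen in it. Going round we meet C3, O7, C4 and C9. C3 carries an imino group outside the ring, with a double bond to nitrogen. C4 is a methylene group, and C9 bears a hydroxyl group and one hydrogen. Here we count six atoms other than hydrogen: three carbons, two oxygens, one nitrogen.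

Where does each go? The first reaction ends at `C[C@:10]12O[C@@:5]1(N)[C@H:12](O)[O:11]2`. C10-C5 forms, and C12-O11 forms. C5-C12 drops to a single bond, and C10-O11 drops to a single bond. The product is bicyclic. A three-membered ring holding the former ester oxygen shares one edge with a four-membered ring holding the former carbonyl oxygen. The shared edge is C10-C5, the new bond. What we have at the end and did not have at the start are two rings and three stereocentres, at C10, C5 and C12. The two double bonds of the chain are gone. The methyl, amino and hydroxyl groups stay on the atoms that bore them.

The second reaction ends at `[O:7]=[CH2:4]` and `N=[C:3]=[CH:9]O`. C9-C4 breaks, and O7-C3 breaks. C9-C3 rises to a double bond, and C4-O7 rises to a double bond. The ring is gone, and so is the stereocentre at C9. O7 and C4 leave together in formaldehyde. C3 and C9 stay in a cumulated chain: nitrogen is double-bonded to C3, C3 is double-bonded to C9, and the hydroxyl group is still on C9.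

We step back and look at both drawings. In each reaction the reacting atoms form a ring of four atoms at the transition state, three carbons and one oxygen. In each, two bonds are made or unmade while two others change between double and single. In each, one of the reacting carbons bears a hydroxyl group and another bears nitrogen. The directions on the board are opposite: the first reaction builds a four-membered ring with oxygen in it, and the second reaction takes such a ring apart. The nitrogen is an amino group on the left and an imino group on the right. The left molecule has a methyl group, and an ester oxygen that closes into a further small ring, and the right molecule has nothing of the kind. These two differ in many things. On the count of molecules and on hydrogen, the second reaction's one reactant molecule ends as two molecules, the first reaction's stays one; in neither is a hydrogen among the atoms whose bonds form or break.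

How high is each barrier, and what does it look like in each kind of energy? We fix the conventions before we write any energy down.

The level is ωB97M-V/def2-TZVP on geometries from B3LYP-D3(BJ)/def2-SVP in the gas phase throughout; each barrier is counted from the minimum at the reactant end of the path. Zero-point and thermal terms come from the frequencies at B3LYP-D3(BJ)/def2-SVP, at 298.15 K.

From electronic energy to free energy, the first reaction's barrier in kcal/mol reads 68.5, 67.2 (zero-point energy added), 66.5 (enthalpy), 68.8 (free energy, harmonic, 1 atm), 68.2 (free energy, low modes after Grimme, 1 M). The barrier of the second reaction, kind by kind, in kcal/mol: 65.4 (electronic energy), 61.8 (with zero-point energy), 62.3 (enthalpy), 61.3 (free energy, harmonic, 1 atm), 61.4 (free energy, low modes after Grimme, 1 M).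

We go through the kinds of energy in their order. What does the zero-point energy do to each barrier? The calculation finds that adding zero-point energy moves the second reaction's barrier by -3.6 kcal/mol and the first reaction's by -1.3 kcal/mol: the second reaction's step is the lower by 2.3 kcal/mol.

And what of the passage from enthalpy to free energy? Going from enthalpy to free energy (harmonic, 1 atm) moves the first reaction's barrier by +2.3 kcal/mol and the second reaction's by -1.0 kcal/mol: the first reaction's step is the higher by 3.3 kcal/mol.

Then the standard state changes. A move of the standard state from 1 atm to 1 M changes neither free-energy barrier: one species goes in and one saddle point comes out in each reaction.

Where does each zero-point step stand among other computed reactions of its own kind? The first reaction's zero-point step, -1.3 kcal/mol, lies between the first and the last tenth of the 5,363 computed reactions in which one molecule stays one: median -2.2 kcal/mol, first and last tenth -3.9 kcal/mol and -0.9 kcal/mol. The second reaction's zero-point step, -3.6 kcal/mol, lies between the first and the last tenth of the 1,588 computed reactions in which one molecule ends as more: median -4.2 kcal/mol, first and last tenth -6.1 kcal/mol and -2.3 kcal/mol.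

Which barrier stands above the other at the two ends of the series? Computed side by side, the first reaction's barrier is the higher in both: by 3.1 kcal/mol in electronic energy and by 6.8 kcal/mol in free energy (low modes after Grimme, 1 M), a gap wider by 3.7 kcal/mol.

How often does a pair of this kind fall out this way in its zero-point steps? Here the zero-point step is the lower for the reaction whose molecule ends as more, as in 66 of 100 pairs of this kind.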